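In `[CH:6]#[N+:9][O-:2].COC(=O)[C:5]#[C:8]C(C)(C)C>>COC(=O)[c:5]1[cH:6][n:9][o:2][c:8]1C(C)(C)C`, C6 of the nitrile oxide `C#[N+][O-]` carries a single hydrogen, while the alkyne `COC(=O)[C:5]#[C:8]C(C)(C)C` carries a methyl ester group on C5 and a tert-butyl group on C8. The step drawn here, read from left to right, is a 1,3-dipolar cycloaddition of a nitrile oxide to an alkyne.

On the left stand two separate molecules. In the nitrile oxide, C6 is triply bonded to N9, which bears a formal positive charge, and N9 is singly bonded to O2, which bears a formal negative charge. In the alkyne, C5 and C8 share the triple bond, and the ester group is attached to C5 through its carbonyl carbon. On the right stands one molecule, `COC(=O)[c:5]1[cH:6][n:9][o:2][c:8]1C(C)(C)C`, an isoxazole: a five-membered ring of three carbons, one nitrogen and one oxygen, with the nitrogen and the oxygen as neighbours. The product has no formal charges. Two bonds are new on the product side, and each joins an end of one partner to an end of the other: C6-C5 links the hydrogen-bearing carbon to the ester-bearing carbon, and O2-C8 links the oxygen to the carbon bearing the tert-butyl group. No link between two atoms is gone from the drawing. C5-C8 and C6-N9, triple on the left, are ring bonds on the right.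

A reaction energy is the difference between the separate, relaxed molecules of the two sides; the comparison is of electronic energies in the gas phase; one set of geometries, optimised at B3LYP-D3(BJ)/def2-SVP, serves both levels. This step's reaction energy reads -88.0 kcal/mol at B3LYP-D3(BJ)/def2-SVP and -90.1 kcal/mol at ωB97M-V/def2-TZVP: the reaction energy shifts by -2.1 kcal/mol. Among the 231 steps counted for this class, shifts run from -4.5 kcal/mol to -2.6 kcal/mol in eight cases of ten, with a median of -3.5 kcal/mol; among those counted, this step lies over that span. On a further step of the class, take 3.5 kcal/mol off its reaction energy at B3LYP-D3(BJ)/def2-SVP to estimate the one at ωB97M-V/def2-TZVP, give or take 1.0 kcal/mol (how far that span reaches from its median); it is the shift's spread that the margin measures: how near either level comes to the true value is another matter. This step by the rule: -88.0 kcal/mol less 3.5 kcal/mol comes to -91.5 kcal/mol, where ωB97M-V/def2-TZVP gives -90.1 kcal/mol; the two values lie 1.4 kcal/mol apart, outside the margin.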